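What could the forecaster see, and what stayed hidden from it? It had the drawn structures and the two bonds that change; it had no number from any calculation. The reaction as drawn is `c1([c:3]([Cl:5])c(C(=O)OCC)nn(-c2ccc(cc2)C(C)C)c1=O)Oc1ccc(OC)cc1.C[S-:4]>>c1cc(C(C)C)ccc1-n1nc(C(OCC)=O)[c:3]([S:4]C)c(Oc2ccc(OC)cc2)c1=O.[Cl-:5]`. What happens here is an attack of an anion on an aromatic carbon that carries a halogen.

What does the drawing itself settle? The ring has six atoms, two of them adjacent nitrogens. C3 bears Cl5 and stands between the carbon with the aryloxy group and the carbon with the ester group. The negative charge of the methanethiolate is drawn on S4. C3-S4 forms and C3-Cl5 breaks. The drawing leaves two questions open: what is the barrier, and how long are these two bonds at the saddle point?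

The forecaster reasoned that attack at C3 would push charge through the neighbouring carbon into the ring carbonyl oxygen. The forecaster thought the ester group and the ring nitrogen would also pull density from the ring. It expected a barrier clear of zero, because the thiolate charge would be only reluctantly delocalised and the ring would have to pyramidalise at C3. The forecaster expected C3-S4 to be noticeably longer than a finished bond at the saddle point. The forecaster expected C3-Cl5 to be only moderately stretched there, as the carbon rehybridised and charge began to flow toward chlorine.

Each of these claims needs a number, and each number needs its terms. The zero is the complex of the two partners, with gas-phase electronic energy, save where noted. The origin of geometries and energies is OrbMol v2, a neural network potential.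

How much energy separates the two sides of the step? This step carries a -36.1 kcal/mol reaction energy, from the first minimum to the last, where the products lie together as one complex. And how high is the climb? It comes out as a barrier of 2.3 kcal/mol. The blind guess of 11.0 kcal/mol for the barrier came out 8.7 kcal/mol too high. The path was traced from a single initial conformer.

Now the geometry, and the terms for it. Bond orders (Wiberg) and charges are from GFN2-xTB. How far has each bond changed? The saddle point carries a bond order of 0.22 for C3-S4 at the saddle point and a bond order of 0.98 for C3-Cl5.

Lengths give a second measure, and a length means little without a reference. For the bond to chlorine, the reference lies in the reactant, with C3-Cl5 at 1.71 Å in the path's first minimum. The computed saddle point has C3-Cl5 at 1.74 Å at the saddle. The forecast of 1.90 Å for C3-Cl5 ended up 0.16 Å too long.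

For the bond to sulfur, the reference lies in the product, with a C3-S4 distance of 1.76 Å at the product end of the path. The saddle point has C3-S4 at 2.58 Å in the transition structure. The forecast of 2.20 Å for C3-S4 ended up 0.38 Å too short. The potential aims to copy ωB97M-V in def2-TZVPD. One shift fitted to DFT on steps of this kind lowered the energy of the saddle point by three tenths of a kcal/mol.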